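`N[CH:3]1[C:6](=O)[CH2:7]1`

What has to be made and broken at C3-H7, C7-H7 and C3-C6 in `N[CH:3]1[C:6](=O)[CH2:7]1>>N[CH2:3][CH:7]=[C:6]=O`?

The bonds that change in this step: a carbon-hydrogen bond forms, a carbon-carbon bond breaks, a carbon-hydrogen bond breaks and a carbon-carbon single bond becomes a double bond; the members of its class, steps that start from one molecule, drawn from two public data sets and recomputed here, share this pattern. The sorting looks at the changing bonds and at which of them share an atom, at nothing beyond in the molecule; the members hold up to 10 non-hydrogen atoms.

What is the reactant? It is a cyclopropanone with an amino group on its ring of three carbons. C6 is the carbonyl carbon, doubly bonded to oxygen. C3 bears the amino group and one hydrogen. C7 bears two hydrogens, and H7 is one of them.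

Where does H7 go? It moves from C7 to C3: C7-H7 breaks and C3-H7 forms.

Which carbon-carbon bonds change? C3-C6 breaks, which opens the ring, and C7-C6 rises to a double bond.

What do the reacting atoms form at the saddle point? They form a ring of four atoms.

What is new in the product? It is an open-chain ketene: C6 now carries two double bonds, one to C7 and one to oxygen, C7 bears one hydrogen, and C3 bears two hydrogens beside its amino group.

Gas phase, electronic energies, barriers from the minimum at the reactant end of the path; the geometries come from B3LYP-D3(BJ)/def2-SVP.

The barrier of this step: 51.8 kcal/mol at B3LYP/def2-SVP; 51.3 kcal/mol at B3LYP-D3(BJ)/def2-SVP; the move, -0.5 kcal/mol. Over 309 steps of the class, computed alike, that change has a median of -0.2 kcal/mol; its middle eight tenths run from -0.6 kcal/mol to +0.3 kcal/mol: this step lies inside that span. A small median move, -0.2 kcal/mol: the allowance is what to mind; the barrier at B3LYP-D3(BJ)/def2-SVP of a next step computed alike is estimated by its barrier at B3LYP/def2-SVP with the class's median added, give or take 0.5 kcal/mol: in the class itself that held for eight of ten or more of the steps. Left as it stands, this step's 51.8 kcal/mol at B3LYP/def2-SVP lies 0.5 kcal/mol from its barrier at B3LYP-D3(BJ)/def2-SVP; adding the median gives 51.6 kcal/mol and leaves 0.3 kcal/mol: within the allowance. The 309 steps counted include this step.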